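Let us put the reaction on the board and look at what sits on the reacting atoms: `C[C:7](=[O:5])/[CH:9]=[CH:8]/C(F)(F)F.C[C:6](c1ccco1)=[CH2:4]>>C[C:7]1=[CH:9][C@@H:8](C(F)(F)F)[C@@:6](C)(c2ccco2)[CH2:4][O:5]1`. In the first molecule, C8 carries the trifluoromethyl group and a hydrogen, and it is joined to C9. C7 carries a methyl group and the carbonyl oxygen O5. In the second molecule, C6 carries a methyl group and a furan ring, and C4 is a methylene end. Two bonds form, C8-C6 and O5-C4. C7-O5 drops to a single bond, C8-C9 drops to a single bond, and C6-C4 drops to a single bond as well. C9-C7 rises to a double bond. The new ring in the product has six atoms: O5, C7, C9, C8, C6 and C4.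

The step drawn here, read from left to right, is a hetero-Diels-Alder reaction of a heterodiene with an alkene.

How high should the climb be, and what should the step release? The forecaster reasoned that the trifluoromethyl group and the carbonyl would make the four-atom unit strongly electron-poor. It reasoned that the furyl group and the methyl on C6 would push electron density into C4. The forecaster judged the electronic match to be good. It expected the new quaternary carbon at C6 to add some cost to the climb. The forecaster expected a clearly exothermic reaction since two pi bonds would become two sigma bonds. It thought the new quaternary center and the lost conjugation of the furyl with the alkene would temper that.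

Now we need a convention for the board: unless something else is named, barriers are counted from the separated molecules and given in electronic energy, in the gas phase, at ωB97M-V/def2-TZVP//B3LYP-D3(BJ)/def2-SVP. On that footing, the calculation gives a barrier of 30.2 kcal/mol in electronic energy above the separated molecules at ωB97M-V/def2-TZVP//B3LYP-D3(BJ)/def2-SVP in the gas phase. The blind forecast of 18.0 kcal/mol for the barrier in electronic energy above the separated molecules at ωB97M-V/def2-TZVP//B3LYP-D3(BJ)/def2-SVP in the gas phase came out 12.2 kcal/mol too low.

We now go through the kinds of energy for this one saddle point. Zero-point energy comes next, and we write a barrier of 31.6 kcal/mol in electronic energy with zero-point energy above the separated molecules at ωB97M-V/def2-TZVP//B3LYP-D3(BJ)/def2-SVP in the gas phase. Enthalpy brings a barrier of 30.9 kcal/mol in enthalpy above the separated molecules at ωB97M-V/def2-TZVP//B3LYP-D3(BJ)/def2-SVP in the gas phase. Turning to free energy, we arrive at a barrier of 45.9 kcal/mol in free energy (harmonic, 1 atm) above the separated molecules at ωB97M-V/def2-TZVP//B3LYP-D3(BJ)/def2-SVP in the gas phase.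

The treatment of low modes after Grimme gives each vibration an entropy between that of a harmonic oscillator and that of a free rotor, closer to the rotor the softer the vibration, while zero-point energy and enthalpy stay harmonic. Applied to this saddle point, that treatment brings a barrier of 46.6 kcal/mol in free energy (low modes after Grimme, 1 atm) above the separated molecules at ωB97M-V/def2-TZVP//B3LYP-D3(BJ)/def2-SVP in the gas phase.

Changing the standard state leaves us with a barrier of 44.0 kcal/mol in free energy (harmonic, 1 M) above the separated molecules at ωB97M-V/def2-TZVP//B3LYP-D3(BJ)/def2-SVP in the gas phase. The low-mode treatment in that standard state gives a barrier of 44.7 kcal/mol in free energy (low modes after Grimme, 1 M) above the separated molecules at ωB97M-V/def2-TZVP//B3LYP-D3(BJ)/def2-SVP in the gas phase.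

Now we keep the structures and change the method. One set of structures, the saddle point and the minima on both sides as optimised at B3LYP-D3(BJ)/def2-SVP, gives a barrier in electronic energy above the separated molecules in the gas phase of 20.9 kcal/mol at B3LYP-D3(BJ)/def2-SVP, 20.1 kcal/mol at PBE0-D3(BJ)/def2-SVP, 25.4 kcal/mol at PBE0-D3(BJ)/def2-TZVP, 30.0 kcal/mol at ωB97X-D/6-311+G(d,p) and 30.2 kcal/mol at ωB97M-V/def2-TZVP. Taking the geometry's own level as the reference, from B3LYP-D3(BJ)/def2-SVP to PBE0-D3(BJ)/def2-SVP//B3LYP-D3(BJ)/def2-SVP the barrier, counted from the separated molecules, moves by 0.8 kcal/mol: the two values count as about the same; both barriers are in electronic energy in the gas phase. Next on the board, from B3LYP-D3(BJ)/def2-SVP to PBE0-D3(BJ)/def2-TZVP//B3LYP-D3(BJ)/def2-SVP the barrier, counted from the separated molecules, rises by 4.5 kcal/mol; both barriers are in electronic energy in the gas phase. For the third comparison, from B3LYP-D3(BJ)/def2-SVP to ωB97X-D/6-311+G(d,p)//B3LYP-D3(BJ)/def2-SVP the barrier, counted from the separated molecules, rises by 9.1 kcal/mol; both barriers are in electronic energy in the gas phase.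

Where does the step lead? We write down a reaction energy that comes to -28.4 kcal/mol in electronic energy between the separate, relaxed molecules of the two sides at ωB97M-V/def2-TZVP//B3LYP-D3(BJ)/def2-SVP in the gas phase. The blind forecast of -24.0 kcal/mol for the reaction energy in electronic energy between the separate, relaxed molecules of the two sides at ωB97M-V/def2-TZVP//B3LYP-D3(BJ)/def2-SVP in the gas phase came out 4.4 kcal/mol too high. The path has a reaction energy that comes to -19.2 kcal/mol in electronic energy between the minima at the two ends of the path at ωB97M-V/def2-TZVP//B3LYP-D3(BJ)/def2-SVP in the gas phase. It also has a reaction energy that comes to -15.8 kcal/mol in electronic energy between the minima at the two ends of the path at B3LYP-D3(BJ)/def2-SVP in the gas phase.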